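I start where a synthetic chemist starts, with the two molecules as drawn and every bond still where the drawing puts it: `CC[N+:7](=[CH2:2])[O-:3].FC(F)C[C:5]#[CH:8]>>CC[N:7]1[CH2:2][C:5](CC(F)F)=[CH:8][O:3]1`.

The left partner is the nitrone `[CH2:2]=[N+:7]([O-:3])CC`. N7 carries an ethyl group, a double bond to the methylene carbon C2 and a single bond to O3. N7 bears the formal plus charge and O3 the formal minus. The other partner is the terminal alkyne `[CH:8]#[C:5]CC(F)F`. C5 and C8 share the triple bond, C8 carries one hydrogen, and C5 carries a methylene group that leads on to a carbon with two fluorines.

Across the arrow stands `CC[N:7]1[CH2:2][C:5](CC(F)F)=[CH:8][O:3]1`. Two bonds form. C2-C5 joins the methylene carbon of the nitrone to the substituted alkyne carbon, and O3-C8 joins the oxygen to the alkyne carbon that bears the hydrogen. In the drawing, C2-N7 drops to a single bond. C5-C8 is a triple bond on the left of the arrow and a double bond on the right. The product is a five-membered ring made of N7, C2, C5, C8 and O3. In that ring, O3 sits between N7 and C8, and C2 sits between N7 and C5. The ethyl group stays on N7, the fluorinated side chain stays on C5, and C8 keeps its hydrogen. Both formal charges are gone, and every atom of both partners ends up in the one product.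

The step drawn here, read from left to right, is a 1,3-dipolar cycloaddition of a nitrone to an alkyne.

Two conventions come in here. Unless something else is named, barriers are counted from the complex of the two partners and given in electronic energy, in the gas phase, at B3LYP-D3(BJ)/def2-SVP. The bond orders are of Wiberg's kind, in the IAO basis and the charges are IAO charges.

Now for the walk from the two partners to the ring. The path has a single stage.

Where on that walk does the transition state lie? The transition state lies at 40% of the stretch of the path in which the bonds change.

How far have the two new bonds, C2-C5 and O3-C8, come at that point? The two forming bonds have made 32% of their change in bond order at the transition state, on average: by that measure (under 40% early, over 60% late) it is early; where it lies on the way, in per cent of the stretch, is another measure.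

And what does a chemist have to pay in energy to get over it? The climb comes out as a 15.2 kcal/mol barrier at B3LYP-D3(BJ)/def2-SVP in the gas phase, in electronic energy, above the complex of the two partners. Next to it stands an 18.6 kcal/mol barrier at ωB97M-V/def2-TZVP//B3LYP-D3(BJ)/def2-SVP in the gas phase, in electronic energy, above the complex of the two partners.

The atoms to watch along the path are C2 and C5 on one side of the new ring, and O3 and C8 on the other. At 51% of the stretch of the path in which the bonds change, the electronic energy at B3LYP-D3(BJ)/def2-SVP in the gas phase is 13.4 kcal/mol above the complex of the two partners, with C2-C5 at 2.05 Å (bond order 0.50), O3-C8 at 2.00 Å (0.46).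

Keep an eye on the same two pairs, C2 with C5 and O3 with C8. At 98% of that stretch the energy is -32.7 kcal/mol, with C2-C5 at 1.56 Å (bond order 0.96), O3-C8 at 1.47 Å (0.99). The point at 98% of that stretch is not the path's end: its energy stands 10.2 kcal/mol above the minimum at the product end of the path. The calculation gives a reaction energy of -42.9 kcal/mol at B3LYP-D3(BJ)/def2-SVP in the gas phase, in electronic energy, between the minima at the two ends of the path.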